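How high is the climb in `CC(C)(C)[C@:7]1(C)[CH:2]=[CH:9][O:5]1>>CC(C)(C)/[C:7](C)=[CH:2]/[CH:9]=[O:5]`? The step drawn here, read from left to right, is a four-electron ring opening of a 2H-oxete. The left side is a four-membered ring holding one oxygen and one carbon-carbon double bond. C7 bears a methyl group and a tert-butyl group besides its ring bonds to O5 and C2, while C2 and C9 each carry one hydrogen. The right side is an open chain with a carbonyl group at one end. To get across, O5-C7 breaks, C2-C7 rises to a double bond, O5-C9 rises to a double bond and C9-C2 drops to a single bond.

That leaves a few things to settle. How far has O5-C7 stretched at the top of the climb? How much of that bond is left there, and where do the other three bonds stand by then? Does oxygen take up electrons as the ring opens, and what happens at the carbon end? Where on the road from ring to chain does the top lie?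

Start with the bond to watch. The path begins with an O5-C7 distance of 1.50 Å at the reactant end of the path, and then comes an O5-C7 distance of 2.10 Å at the transition state. The bond orders are of Wiberg's kind, in the IAO basis and the charges are IAO charges, at B3LYP-D3(BJ)/def2-SVP. The breaking bond keeps an O5-C7 bond order of 0.41 at the transition state, and O5-C7 stands at 59% of its change in bond order. The same structure carries an O5-C9 bond order of 1.40, a C2-C7 bond order of 1.20 and a C9-C2 bond order of 1.51.

For the electrons, the calculation places a charge of -0.39 e on O5 at the reactant end of the path, then a charge of -0.48 e on O5 at the transition state. At the other end of that bond stand a charge of 0.25 e on C7 at the reactant end of the path, then a charge of 0.27 e on C7 at the transition state.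

As for the position on the road, the transition state is central, and along the path the bonds change in one stage.

Now the energy. The level is ωB97M-V/def2-TZVP//B3LYP-D3(BJ)/def2-SVP in the gas phase and the energies are given in electronic energy, unless something else is named; a barrier is counted from the reactant at its lowest located minimum. The climb comes out as a barrier of 27.5 kcal/mol in electronic energy above the reactant at its lowest located minimum at ωB97M-V/def2-TZVP//B3LYP-D3(BJ)/def2-SVP in the gas phase. And where does the step end? The open chain closes the account with a -21.0 kcal/mol reaction energy in electronic energy between the separate, relaxed molecules of the two sides at ωB97M-V/def2-TZVP//B3LYP-D3(BJ)/def2-SVP in the gas phase.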